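`C/[N:7]=[N+:2](\C)[N-:1]c1ccccc1Cl.C[C:8]#[CH:5]`

Methyl groups stand on N7, N2 and C8 in the step `C/[N:7]=[N+:2](\C)[N-:1]c1ccccc1Cl.C[C:8]#[CH:5]>>C[N:7]1[N:2](C)[N:1](c2ccccc2Cl)[C:8](C)=[CH:5]1`, while N1 carries an aryl ring with a chlorine on the carbon next to the point of attachment, and C5 bears one hydrogen. The step drawn here, read from left to right, is a 1,3-dipolar cycloaddition of an azimine to an alkyne. The azimine `C/[N:7]=[N+:2](\C)[N-:1]c1ccccc1Cl` is an open chain of three nitrogen atoms. At one end, N7 bears a methyl group and is doubly bonded to the central N2, which bears another methyl group and the formal positive charge. At the other end, N1 is singly bonded to N2, bears the formal negative charge and carries the chlorinated aryl ring. The alkyne `[CH:5]#[C:8]C` is propyne: C5 and C8 are joined by a triple bond, C5 is the terminal carbon and C8 bears the methyl group. Two bonds form between the two molecules. N7-C5 forms at the terminal carbon, and N1-C8 forms at the carbon bearing the methyl group. This pairing joins the nitrogen end with the aryl ring to the methyl-bearing carbon, and the nitrogen end with the methyl group to the hydrogen-bearing carbon. N7-N2 drops to a single bond. C5-C8, a triple bond in the alkyne, is a double bond in the product. N2-N1 is drawn as a single bond on both sides. The new ring in `C[C:8]1=[CH:5][N:7](C)[N:2](C)[N:1]1c1ccccc1Cl` has five members, three nitrogen atoms and two carbon atoms, and carries no formal charge; N7, N2 and N1 each now bear three single bonds, and C5 and C8 are the two ends of the ring's double bond. Both barriers are electronic energies in the gas phase, counted from the separated molecules, on geometries from B3LYP-D3(BJ)/def2-SVP. 18.0 kcal/mol at M06-2X/def2-TZVP, 16.9 kcal/mol at ωB97M-V/def2-TZVP: this step's barrier moves by -1.1 kcal/mol between the two. The class's own record, 255 steps computed alike: a median move of -0.9 kcal/mol, eight of ten from -1.7 kcal/mol to -0.2 kcal/mol: this step lies inside that span. For a next step of this class computed alike: add the class's median to the barrier at M06-2X/def2-TZVP and allow for 0.8 kcal/mol: so near the sum came to the barrier at ωB97M-V/def2-TZVP in eight of ten or more of these steps. Tried on this step: 17.1 kcal/mol expected, 16.9 kcal/mol found at ωB97M-V/def2-TZVP: off by 0.2 kcal/mol, inside the allowance.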